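In `C[C:2]1=[CH:4]C[CH:8]=[CH:1]1.CCC[CH:9]=[O:5]>>CCC[C@@H:9]1[C@H:4]2C[C@H:8]([CH:1]=[C:2]2C)[O:5]1` two bonds have to be made: C4-C9 joins the ring carbon C4 to the carbonyl carbon of the aldehyde, and C8-O5 joins the ring carbon C8 to the carbonyl oxygen. C9-O5 drops to a single bond. In the five-membered ring, C4-C2 and C1-C8 each drop to a single bond, and C2-C1, between the methyl-bearing C2 and its neighbour C1, rises to a double bond. The step drawn here, read from left to right, is a hetero-Diels-Alder reaction of a diene with a heterodienophile.

Where on the path do the energies of this text belong? At the saddle point the reacting atoms form a ring of six atoms, and the shape is endo, with the propyl group as the reference group. The saddle point and the minima on both sides were optimised at B3LYP-D3(BJ)/def2-SVP in gas phase. Every other level named here is a single point on those geometries.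

How high is the barrier at the level of the optimisation? Here the level is B3LYP-D3(BJ)/def2-SVP in the gas phase, energies are told in electronic energy and a barrier is measured from the separated molecules, save where something else is named. The calculation gives a barrier of 17.2 kcal/mol at B3LYP-D3(BJ)/def2-SVP in the gas phase, in electronic energy, above the separated molecules. The step as a whole comes out with a reaction energy of -9.7 kcal/mol at B3LYP-D3(BJ)/def2-SVP in the gas phase, in electronic energy, between the separate, relaxed molecules of the two sides.

Which barrier does a single point at PBE0-D3(BJ)/def2-SVP return? In the calculation the step has a barrier of 14.4 kcal/mol at PBE0-D3(BJ)/def2-SVP//B3LYP-D3(BJ)/def2-SVP in the gas phase, in electronic energy, above the separated molecules. Its energy balance is a reaction energy of -18.0 kcal/mol at PBE0-D3(BJ)/def2-SVP//B3LYP-D3(BJ)/def2-SVP in the gas phase, in electronic energy, between the separate, relaxed molecules of the two sides. From B3LYP-D3(BJ)/def2-SVP to PBE0-D3(BJ)/def2-SVP//B3LYP-D3(BJ)/def2-SVP the barrier, counted from the separated molecules, falls by 2.8 kcal/mol; both barriers are in electronic energy in the gas phase.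

Now the basis set changes, and the level is PBE0-D3(BJ)/def2-TZVP: what barrier comes out? Computed this way, the step has a barrier of 16.5 kcal/mol at PBE0-D3(BJ)/def2-TZVP//B3LYP-D3(BJ)/def2-SVP in the gas phase, in electronic energy, above the separated molecules. Beside it stands a reaction energy of -13.6 kcal/mol at PBE0-D3(BJ)/def2-TZVP//B3LYP-D3(BJ)/def2-SVP in the gas phase, in electronic energy, between the separate, relaxed molecules of the two sides. From B3LYP-D3(BJ)/def2-SVP to PBE0-D3(BJ)/def2-TZVP//B3LYP-D3(BJ)/def2-SVP the barrier, counted from the separated molecules, moves by 0.7 kcal/mol: the two values count as about the same; both barriers are in electronic energy in the gas phase.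

Another functional comes in with ωB97X-D/def2-SVP. What does that single point return for the two quantities? Its result for the climb is a barrier of 19.6 kcal/mol at ωB97X-D/def2-SVP//B3LYP-D3(BJ)/def2-SVP in the gas phase, in electronic energy, above the separated molecules. For the step as a whole it yields a reaction energy of -14.5 kcal/mol at ωB97X-D/def2-SVP//B3LYP-D3(BJ)/def2-SVP in the gas phase, in electronic energy, between the separate, relaxed molecules of the two sides. From B3LYP-D3(BJ)/def2-SVP to ωB97X-D/def2-SVP//B3LYP-D3(BJ)/def2-SVP the barrier, counted from the separated molecules, rises by 2.4 kcal/mol; both barriers are in electronic energy in the gas phase.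

One level remains, ωB97X-D/def2-TZVP, and the question is the same: how high is the barrier, and what is the reaction energy? The computed climb is a barrier of 22.2 kcal/mol at ωB97X-D/def2-TZVP//B3LYP-D3(BJ)/def2-SVP in the gas phase, in electronic energy, above the separated molecules. The two sides of the step stand apart by a reaction energy of -9.3 kcal/mol at ωB97X-D/def2-TZVP//B3LYP-D3(BJ)/def2-SVP in the gas phase, in electronic energy, between the separate, relaxed molecules of the two sides. From B3LYP-D3(BJ)/def2-SVP to ωB97X-D/def2-TZVP//B3LYP-D3(BJ)/def2-SVP the barrier, counted from the separated molecules, rises by 5.0 kcal/mol; both barriers are in electronic energy in the gas phase.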